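`CC(=O)N[CH2:5][CH2:7][Se@@:1](C)=[O:2]`

Student: If the acetamido group on C5 is swapped for a propyl group, what happens to this step?

Tutor: That swap is the single change between the two structures. The acetamido member starts from `CC(=O)NCC[Se@@](C)=O`, the propyl member from `CCCCC[Se@](C)=O`. The selenium with its methyl group and its oxygen stays as drawn, and the two carbons of the reacting chain stay as drawn too. Here is the step for the acetamido member, with labels on the reacting atoms: `CC(=O)N[CH2:5][CH2:7][Se@@:1](C)=[O:2]>>CC(=O)N[CH:5]=[CH2:7].C[Se:1][OH:2]`. Read it from the left. H5-C5 breaks, H5-O2 forms, C7-Se1 breaks, Se1-O2 drops to a single bond, and C5-C7 rises to a double bond. The selenium part leaves as `C[Se]O` in both members, and the varied group stays on C5 of the new alkene.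

Now place the change. C5 is a reacting atom: it loses H5 and gains double-bond character towards C7. The varied group sits directly on an atom that loses a bond. Two questions are open. How high is the barrier in each member? And what does each transition state look like, bond by bond?

Start with the energies. Energies are given in electronic energy at ωB97M-V/def2-TZVP//B3LYP-D3(BJ)/def2-SVP in the gas phase, unless something else is named, and a barrier is counted from the reactant at its lowest located minimum. For the pair at hand, from the acetamido member to the propyl member the barrier in electronic energy above the reactant at its lowest located minimum at ωB97M-V/def2-TZVP//B3LYP-D3(BJ)/def2-SVP in the gas phase goes down by 4.2 kcal/mol, from 30.0 kcal/mol to 25.8 kcal/mol.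

Now the transition states. Bond orders are Wiberg bond orders in the IAO basis, at B3LYP-D3(BJ)/def2-SVP. The group stands on C5. The bond to ask about now is H5-C5, along with H5-O2, the bond that takes over the same hydrogen. How do these two stand against each other in each member? H5-C5 and H5-O2 are about equally far along at the transition state of the acetamido member, and at the transition state of the propyl member, H5-C5 and H5-O2 are about equally far along.

Then comes C7-Se1, the bond that lets the selenium go. How does it stand against H5-C5? At the transition state of the propyl member, H5-C5 and C7-Se1 are about equally far along.

Now set the two members side by side, bond by bond: the two members are about the same in the mean share of their change in bond order that the three forming and breaking bonds have made, the share of its change in bond order that H5-O2 has made, the share of its change in bond order that H5-C5 has made, the share of its change in bond order that C7-Se1 has made and the synchronicity, all at the transition state. Where on the path does the saddle point lie? The transition state is central in both members.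

And where does the step end, once the two product molecules have separated? The reaction energy in electronic energy between the separate, relaxed molecules of the two sides at ωB97M-V/def2-TZVP//B3LYP-D3(BJ)/def2-SVP in the gas phase for the acetamido member, 0.6 kcal/mol, and that for the propyl member, 1.1 kcal/mol, are about the same.

Last comes a second pair of barriers, to hold beside the difference we began with: the barrier in electronic energy above the reactant at its lowest located minimum at B3LYP-D3(BJ)/def2-SVP in the gas phase for the acetamido member, 22.0 kcal/mol, is higher than that for the propyl member, 19.6 kcal/mol.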